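A: In `C[S@@:8](=[O:2])[C:4](C)(C)[CH2:1]CC(F)F>>C[S:8][OH:2].C[C:4](C)=[CH:1]CC(F)F`, H1-O2 has to form, while H1-C1 and C4-S8 have to break. S8-O2 drops to a single bond, and C1-C4 rises to a double bond.

B: What do the two ends of that last change carry?

A: C4 carries two methyl groups besides C1 and S8. C1 carries a methylene group that leads on to a carbon with two fluorines. S8 keeps its methyl group and its oxygen, and H1 moves from C1 to O2. The products are `CSO` and `CC(C)=CCC(F)F`.

B: And the name of the step?

A: As drawn, from left to right, this step is a sulfoxide syn elimination.

B: Where do the structures come from?

A: The saddle point and the minima on both sides were optimised at B3LYP-D3(BJ)/def2-SVP. Every other level is a single point on those geometries.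

B: Then two things are open. Which way does each other level shift the barrier, and how high is the barrier at each level?

A: The shifts come first, and they need a convention. The level is B3LYP-D3(BJ)/def2-SVP in the gas phase, the energies are given in electronic energy and a barrier is counted from the reactant at its lowest located minimum, unless something else is named.

B: What happens at B3LYP/6-31G(d)?

A: Going from B3LYP-D3(BJ)/def2-SVP to B3LYP/6-31G(d)//B3LYP-D3(BJ)/def2-SVP, in electronic energy in the gas phase, raises the barrier, counted from the reactant at its lowest located minimum, by 2.6 kcal/mol.

B: And at PBE0-D3(BJ)/def2-SVP, another functional with the basis set of the geometry's own level?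

A: Going from B3LYP-D3(BJ)/def2-SVP to PBE0-D3(BJ)/def2-SVP//B3LYP-D3(BJ)/def2-SVP, in electronic energy in the gas phase, raises the barrier, counted from the reactant at its lowest located minimum, by 2.4 kcal/mol.

B: And the remaining level?

A: Going from B3LYP-D3(BJ)/def2-SVP to ωB97X-D/def2-SVP//B3LYP-D3(BJ)/def2-SVP, in electronic energy in the gas phase, raises the barrier, counted from the reactant at its lowest located minimum, by 5.2 kcal/mol.

B: Those are differences. How high is the barrier itself, starting from the geometry's own level and keeping to that order?

A: The calculation gives the step a 21.6 kcal/mol barrier above the reactant at its lowest located minimum, in electronic energy at B3LYP-D3(BJ)/def2-SVP in the gas phase. Next comes a 24.2 kcal/mol barrier above the reactant at its lowest located minimum, in electronic energy at B3LYP/6-31G(d)//B3LYP-D3(BJ)/def2-SVP in the gas phase. Then there is a 24.0 kcal/mol barrier above the reactant at its lowest located minimum, in electronic energy at PBE0-D3(BJ)/def2-SVP//B3LYP-D3(BJ)/def2-SVP in the gas phase. The list closes with a 26.8 kcal/mol barrier above the reactant at its lowest located minimum, in electronic energy at ωB97X-D/def2-SVP//B3LYP-D3(BJ)/def2-SVP in the gas phase.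

B: One more question concerns the two sides of the step. What separates the sulfoxide from the two products at these levels, taken in that order?

A: The computed value starts with a reaction energy of 10.8 kcal/mol between the separate, relaxed molecules of the two sides, in electronic energy at B3LYP-D3(BJ)/def2-SVP in the gas phase. Next stands a reaction energy of 4.7 kcal/mol between the separate, relaxed molecules of the two sides, in electronic energy at B3LYP/6-31G(d)//B3LYP-D3(BJ)/def2-SVP in the gas phase. Then comes a reaction energy of 15.0 kcal/mol between the separate, relaxed molecules of the two sides, in electronic energy at PBE0-D3(BJ)/def2-SVP//B3LYP-D3(BJ)/def2-SVP in the gas phase. The remaining level gives a reaction energy of 10.7 kcal/mol between the separate, relaxed molecules of the two sides, in electronic energy at ωB97X-D/def2-SVP//B3LYP-D3(BJ)/def2-SVP in the gas phase.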